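`[CH:6]#[N+:8][NH-:2].C/[CH:4]=[CH:1]/C>>C[C@@H:4]1[CH:6]=[N:8][NH:2][C@H:1]1C` is the methyl member, and `[CH:6]#[N+:8][NH-:2].C/[CH:4]=[CH:1]/CO>>C[C@H:4]1[CH:6]=[N:8][NH:2][C@@H:1]1CO` is the hydroxymethyl member. One class holds both reactions shown: taken from left to right as drawn, either one is a 1,3-dipolar cycloaddition of a nitrile imine to an alkene.

One group is changed: the methyl group on C1 of the methyl member is a hydroxymethyl group in the hydroxymethyl member. On the left-hand side of each member stand two molecules: the nitrile imine, with a formal plus charge on N8 and a formal minus charge on N2, and an alkene with its double bond between C4 and C1. On the right-hand side stands one product, a five-membered ring of C1, C4, C6, N8 and N2. In both members, C6-C4 forms and N2-C1 forms. C6-N8 drops to a double bond, C4-C1 drops to a single bond, and the two formal charges are gone. No bond between the labelled atoms breaks outright. The changed group sits directly on C1 on each side: an alkene carbon on the left, and on the right a ring carbon bonded to N2 and C4.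

Neither the kind of energy nor the level changes: each number is an electronic reaction energy at B3LYP-D3(BJ)/def2-SVP; lower means more negative or less positive, and a lower member is named only where the two differ by more than 1.0 kcal/mol; in the solvent model no structure is relaxed again: reactants and products stand as optimised in the gas phase; a reaction energy is, for both members, the difference between the separate, relaxed molecules of the two sides, left-hand side subtracted from right-hand side.

Taken in the gas phase, the reaction energy is -62.3 kcal/mol in the methyl member's case and -66.2 kcal/mol in the hydroxymethyl member's: the hydroxymethyl member is lower in reaction energy by 3.9 kcal/mol.

In a conductor-like polarizable continuum model of acetonitrile the methyl member shows a reaction energy of -61.4 kcal/mol, the hydroxymethyl member one of -63.9 kcal/mol: the hydroxymethyl member is lower in reaction energy by 2.5 kcal/mol.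

Run the hydroxymethyl member's reaction forwards and the methyl member's backwards, on paper: the energy of that exchange is the hydroxymethyl member's reaction energy less the methyl member's.

On going from the gas phase to the conductor-like model of acetonitrile the reaction energy of the methyl member shifts by +0.9 kcal/mol, the one of the hydroxymethyl member by +2.3 kcal/mol; the difference was -3.9 kcal/mol and becomes -2.5 kcal/mol: a change of 1.4 kcal/mol.

Within the class (149 counted pairs from 178 reactions), a reaction energy shifts by 1.1 kcal/mol in the median, a difference by 0.8 kcal/mol (sizes only); eight in ten differences change by 1.2 kcal/mol at most; ranking is possible in the gas phase for 101 pairs: in the conductor-like model of acetonitrile the ranking comes out the same in 87, opposite in none, too close to call in 14; that count includes this pair.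

If the pair is a new one of this class, estimate the difference in the conductor-like model of acetonitrile by the one in the gas phase; eight times out of ten the two lie within 1.2 kcal/mol; of the 101 ranked pairs the ranking survives in 87; one reaction energy alone shifts by 1.1 kcal/mol in the median, more than the 0.8 kcal/mol of a difference but short of double; the accuracy of the continuum model is not what these counts test.

In this pair the difference changes by 1.4 kcal/mol, outside the rule's 1.2 kcal/mol; in the gas phase as in the conductor-like model of acetonitrile, the lower reaction energy belongs to the hydroxymethyl member.

How often such an estimate holds was counted on some computed cases of the class; for further cases it may hold less often.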